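`[Cl:6][C:9][Cl:4].CC(C)(C(F)(F)F)[C:2]#[CH:5]>>CC(C)(C(F)(F)F)[C:2]1=[CH:5][C:9]1([Cl:6])[Cl:4]`

`[Cl:6][C:9][Cl:4].CC(C)(c1cccc(C#N)c1)[C:2]#[CH:5]>>CC(C)(c1cccc(C#N)c1)[C:2]1=[CH:5][C:9]1([Cl:6])[Cl:4]`

The two reactions shown share their class: either one, taken from left to right as drawn, is an addition of a singlet carbene to an alkyne (a cyclopropene forms).

Same in both reactions: the left-hand side is two molecules, the carbene and a terminal alkyne. The carbene is C9 with Cl4 and Cl6 on it. In the alkyne, C2 and C5 share the triple bond, C5 carries the hydrogen, and C2 is bonded to an unlabelled carbon with two methyl groups on it. The right-hand side is one molecule in each case, a cyclopropene. Its ring has three members. New on the right-hand side, for both members: C9-C5 and C9-C2, two bonds that form. Nothing breaks outright in the drawing. What is gone is one of the three bonds between the alkyne carbons: C5-C2 is triple on the left-hand side and double on the right-hand side, where it is a ring bond. C9 is now the ring carbon holding the two chlorines.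

The one changed group: the trifluoromethyl member has a trifluoromethyl group on the unlabelled carbon, and the 3-cyanophenyl member has a phenyl ring there, bonded through one ring carbon, with a cyano group meta to that bond. The group stands on that same carbon on both sides of each reaction. That is further off: it sits on no atom whose bonds change and next to none, with the unlabelled carbon between it and C2.

The structures of reactants and products were optimised once, at B3LYP-D3(BJ)/def2-SVP, and both levels use them; only the level changes; the reaction energies stay electronic and in the gas phase; lower means further towards the negative; at 1.0 kcal/mol or less apart, two reaction energies are too close to call; right-hand side less left-hand side, taken between the separate, relaxed molecules of the two sides: that is either member's reaction energy.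

The trifluoromethyl member has a reaction energy of -67.8 kcal/mol at B3LYP/def2-SVP, the 3-cyanophenyl member one of -66.6 kcal/mol; the difference comes to 1.2 kcal/mol, and the lower value belongs to the trifluoromethyl member.

Taken at B3LYP-D3(BJ)/def2-SVP, the reaction energy is -74.4 kcal/mol in the trifluoromethyl member's case and -74.0 kcal/mol in the 3-cyanophenyl member's; the two differ by 0.4 kcal/mol: too close to call.

The difference, the 3-cyanophenyl member's reaction energy less the trifluoromethyl member's, is what a formal exchange would cost or give: the 3-cyanophenyl member's reaction forwards together with the trifluoromethyl member's backwards.

Between B3LYP/def2-SVP and B3LYP-D3(BJ)/def2-SVP the shifts in reaction energy are -6.6 kcal/mol for the trifluoromethyl member, -7.4 kcal/mol for the 3-cyanophenyl member: the difference goes from +1.2 kcal/mol to +0.4 kcal/mol, a change of 0.8 kcal/mol.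

For 177 pairs from 135 reactions of the class, this change of level shifts a reaction energy by 4.7 kcal/mol and the difference within a pair by 0.4 kcal/mol, median sizes; in eight pairs out of ten the difference changes by at most 1.0 kcal/mol; a lower member is named at B3LYP/def2-SVP in 55 pairs; at B3LYP-D3(BJ)/def2-SVP that member stays lower in 42, gives way in 1, and the call is too close in 12; this pair is part of that count.

For one more pair from the class, the difference at B3LYP-D3(BJ)/def2-SVP can be put equal to the one at B3LYP/def2-SVP, a rule that is off by 1.0 kcal/mol or less eight times out of ten; the lower member stays the lower in 42 of 55 pairs that can be ranked; single reaction energies are shifted at least twice as much, 4.7 kcal/mol against 0.4 kcal/mol in the median; the 1.0 kcal/mol reflects how the differences scatter, not how accurate either level is.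

The rule, applied to this pair, misses by 0.8 kcal/mol, within the 1.0 kcal/mol allowed; the ranking that can be given at B3LYP/def2-SVP, with the trifluoromethyl member lower, is too close to call at B3LYP-D3(BJ)/def2-SVP.

How often such an estimate holds was counted on some computed cases of the class; for further cases it may hold less often.

On the same geometries the more reliable ωB97M-V/def2-TZVP gives reaction energies of -68.4 kcal/mol for the trifluoromethyl member and -67.8 kcal/mol for the 3-cyanophenyl member.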